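Faced with `CC(C)[C:7]1=[CH:8][CH:5]=[CH:1][S:2][C:4]1(C)C>>CC(C)[C:7](/[CH:8]=[CH:5]\[CH:1]=[S:2])=[C:4](C)C`, the forecaster thought first of a pericyclic transition state that would pair a partly broken carbon-sulfur bond with shifting pi bonds. As drawn, from left to right, this step is a six-electron ring opening of a 2H-thiopyran, in which the bond from sulfur to the saturated ring carbon breaks, to an open-chain thiocarbonyl compound with a cis middle double bond. On the left, S2 stands between C1 and C4, and C4 bears two methyl groups. C7, the ring neighbour of C4, bears an isopropyl group and is doubly bonded to C8, while C5 is doubly bonded to C1. On the right, C1 is doubly bonded to S2, C8 to C5 and C7 to C4.

The forecaster reasoned that the two methyl groups and the isopropyl group should press on each other in the ring. It argued that a trigonal C4 would relieve that pressure and lower the barrier. The forecaster thought that the methyl groups should also support positive character developing on C4. It assumed that polarizable sulfur would tolerate the stretching bond well. Against this, the forecaster judged that the thioaldehyde would offer a weak pi bond, so the open form should enjoy no strong advantage in free energy. It expected a barrier below that of the corresponding oxygen ring, because the carbon-sulfur bond should be longer and weaker. The forecaster expected S2-C4 to stretch clearly at the transition state with the ring still puckered. It assumed a step close to thermoneutral and concluded that the transition state should be central.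

The length of the breaking bond comes up first. The optimised saddle point of this path has a single imaginary frequency of 219i cm-1. The path runs in two stages through a single transition state, with no minimum between them. Along that path the calculation takes the bond from an S2-C4 distance of 1.86 Å at the reactant end of the path to an S2-C4 distance of 2.66 Å at the transition state. The forecast of 2.45 Å for S2-C4 is 0.21 Å shorter than the calculated value.

The next question is the height of the climb, and what follows is free energy (harmonic, 1 atm) at ωB97M-V/def2-TZVP on geometries from B3LYP-D3(BJ)/def2-SVP in the gas phase wherever nothing else is named, with each barrier counted from the minimum at the reactant end of the path. Two continuum treatments of the medium serve as a check. Going from the gas phase to the SMD (solvation model based on density) continuum model of toluene at B3LYP-D3(BJ)/def2-SVP, in electronic energy, moves the barrier, counted from the reactant at its lowest located minimum, by 0.5 kcal/mol, which counts as about the same. Going from the gas phase to the SMD (solvation model based on density) continuum model of acetonitrile at B3LYP-D3(BJ)/def2-SVP, in electronic energy, moves the barrier, counted from the reactant at its lowest located minimum, by 0.4 kcal/mol, which counts as about the same. Several functionals can then be set side by side. On the geometries optimised at B3LYP-D3(BJ)/def2-SVP, the saddle point's and those of the minima on both sides, the barrier in free energy (harmonic, 1 atm) above the minimum at the reactant end of the path in the gas phase comes to 20.9 kcal/mol at B3LYP-D3(BJ)/def2-SVP, 26.9 kcal/mol at M06-2X/6-31G(d), 26.0 kcal/mol at PBE0-D3(BJ)/def2-TZVP, 26.9 kcal/mol at ωB97X-D/def2-SVP and 29.0 kcal/mol at ωB97M-V/def2-TZVP. The blind forecast of 25.0 kcal/mol for the barrier in free energy (harmonic, 1 atm) above the minimum at the reactant end of the path at ωB97M-V/def2-TZVP//B3LYP-D3(BJ)/def2-SVP in the gas phase lies 4.0 kcal/mol under the calculated value.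

The far end of the path is the open chain, and the calculation assigns the opening a reaction energy in free energy (harmonic, 1 atm) between the minima at the two ends of the path at ωB97M-V/def2-TZVP//B3LYP-D3(BJ)/def2-SVP in the gas phase that comes to 20.9 kcal/mol. At this level the opening is more uphill than the nearly thermoneutral step that the forecaster assumed.

There remains the question of how far the bonds have come at the saddle point. Charges are IAO charges and bond orders are Wiberg bond orders in the IAO basis, at B3LYP-D3(BJ)/def2-SVP. The bond that breaks shows an S2-C4 bond order of 0.27 at the transition state. The three bonds drawn single on the left and double on the right stand at an S2-C1 bond order of 1.56, a C4-C7 bond order of 1.45 and a C8-C5 bond order of 1.45. The two ring double bonds of the left-hand structure carry a C7-C8 bond order of 1.33 and a C5-C1 bond order of 1.36. S2-C4 stands at 74% of its change in bond order. The blind forecast that the transition state would be central does not hold: the transition state is late.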